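What could the forecaster see? It saw the structures, the bonds that change, the level and the medium. It saw no number of the calculation. The step on the page is this: `C[C:4](C)=[S+:9][O-:1].O=C(C(F)(F)F)[C:8]1=[CH:5]CCC1>>C[C:4]1(C)[S:9][O:1][C@H:5]2CCC[C@@:8]12C(=O)C(F)(F)F`.

The step drawn here, read from left to right, is a 1,3-dipolar cycloaddition of a sulfine (a thiocarbonyl oxide) to an alkene.

The group on the reacting carbon of the ring sits under the dipole's middle atom, and the ring that holds the reacting double bond points away from that atom.

Partner A is `C[C:4](C)=[S+:9][O-:1]`, which bears O1, C4 and S9, and partner B is `O=C([C:8]1=[CH:5]CCC1)C(F)(F)F`, which bears C5 and C8.

The drawing settles what has to happen. Two bonds form, C4-C8 and O1-C5. C8-C5 drops to a single bond, and C4-S9 drops to a single bond. O1 carries a formal negative charge and S9 a formal positive charge. C4 bears two methyl groups, and C8 bears the trifluoroacetyl group.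

What the drawing leaves open is how far each bond has come at the transition state, and at what cost. The forecaster reasoned that the negatively charged O1 would reach toward C5. It thought that C5 would be the carbon made most electrophilic by the conjugated trifluoroacetyl group. It expected C4-C8 to trail because that bond joins two carbons that would both become quaternary. The forecaster pictured the O1-C5 distance as already shortened and the C4-C8 distance as still long. The forecaster concluded that the transition state would be central, neither early nor late. The forecaster argued that pairing the oxygen with an electrophilic carbon would lower the cost. It expected the bond between those two carbons and the loss of conjugation at C8 to keep the cost up.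

Now the calculation. Does one saddle point connect the two ends? The path runs in one stage, and the transition state has a single imaginary frequency of 293i cm-1.

Where do the atoms stand at that point? The optimised structure has O1-C5 measuring 1.70 Å at the transition state. The forecast of 2.05 Å for O1-C5 came out 0.35 Å too long.

And the other forming bond? The same structure has C4-C8 measuring 2.90 Å. The forecast of 2.60 Å for C4-C8 came out 0.30 Å too short.

What is the scale for these distances? The computed path closes with O1-C5 measuring 1.42 Å at the product end of the path and C4-C8 measuring 1.60 Å.

How much bond is present at the saddle point? By bond order is meant the Wiberg bond order in the IAO basis, by charge the IAO charge, at B3LYP-D3(BJ)/def2-SVP. The forming bonds carry a bond order of 0.60 for O1-C5 at the transition state and a bond order of 0.16 for C4-C8.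

What about the bonds around them? Here the calculation has a bond order of 1.21 for C8-C5, a bond order of 1.42 for C4-S9 and a bond order of 1.02 for S9-O1.

How far have the forming bonds come? O1-C5 has covered 63% of the way to its product bond order, and C4-C8 has covered 17% of the way to its product bond order. The two forming bonds have made 40% of their change in bond order on average. The blind forecast that the transition state would be central does not hold: the transition state is early.

Which motion carries the atoms across the saddle point? O1-C5 makes up 80% of the stretching of the two forming bonds in the imaginary mode, and C4-C8 makes up 20% of the stretching of the two forming bonds in the imaginary mode.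

Does charge pass between the molecules? Partner A has given up 0.19 e of charge at the transition state, and partner B has taken up 0.19 e of charge at the transition state. Which orbital pair lies closer? The gap from the HOMO of partner A to the LUMO of partner B at B3LYP-D3(BJ)/def2-SVP, 4.1 eV, is smaller than the gap from the HOMO of partner B to the LUMO of partner A at B3LYP-D3(BJ)/def2-SVP, 5.6 eV.

That leaves the energies. Barriers are counted from the complex of the two partners; unless something else is named they are given in free energy (harmonic, 1 atm), in the gas phase, at ωB97X-D/def2-TZVP//B3LYP-D3(BJ)/def2-SVP.

Where do the two ends of the path lie? The calculation finds a reaction energy in free energy (harmonic, 1 atm) between the minima at the two ends of the path at ωB97X-D/def2-TZVP//B3LYP-D3(BJ)/def2-SVP in the gas phase that comes to -6.1 kcal/mol.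

What does it cost to bring the partners into shape? The electronic distortion energy of partner B at B3LYP-D3(BJ)/def2-SVP in the gas phase, 17.5 kcal/mol, is larger than that of partner A, 10.1 kcal/mol. Against this stands an electronic interaction energy of -25.0 kcal/mol between the two distorted partners at the transition state at B3LYP-D3(BJ)/def2-SVP in the gas phase. The 10.1 kcal/mol of electronic energy to distort partner A, the 17.5 kcal/mol of electronic energy to distort partner B and the electronic interaction energy of -25.0 kcal/mol between them add up to the barrier of 2.6 kcal/mol in electronic energy above the separated molecules at B3LYP-D3(BJ)/def2-SVP in the gas phase.

How high is the climb from the complex? The step has a barrier in free energy (harmonic, 1 atm) above the complex of the two partners at ωB97X-D/def2-TZVP//B3LYP-D3(BJ)/def2-SVP in the gas phase that comes to 26.9 kcal/mol. The blind forecast of 19.0 kcal/mol for the barrier in free energy (harmonic, 1 atm) above the complex of the two partners at ωB97X-D/def2-TZVP//B3LYP-D3(BJ)/def2-SVP in the gas phase came out 7.9 kcal/mol too low.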